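The question: for the step `COC(=O)[C@@:5]12C[C@@H](C3CC3)[C@@H:9]([CH:2]=[CH:7]1)[O:6][C:3]2=O>>COC(=O)[C:5]1=[CH:7][CH:2]=[CH:9][C@H](C2CC2)C1.O=[C:3]=[O:6]`, how high is the barrier at each level of theory, and by how much does each single-point level differ from the level of the geometry?

The answer starts from the drawn structures. C5 is a bridgehead and carries the methyl ester group; it is also bonded to C3, to C7 and to a ring methylene. That methylene is bonded to a methine carbon that bears the cyclopropyl group, and the same methine carbon is bonded to C9, the second bridgehead. C7 and C2 are joined by a double bond, and C2 is bonded to C9. The other bridge runs from C5 through the carbonyl carbon C3 and the ring oxygen O6 to C9.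

As drawn, from left to right, this step is a retro-Diels-Alder loss of carbon dioxide from the bicyclic adduct of a 2-pyrone and an alkene.

Two bonds break, C5-C3 and C9-O6. C3 and O6 leave as `O=[C:3]=[O:6]`, and O6-C3 rises to a double bond. In the remaining ring, C5-C7 rises to a double bond, C2-C9 rises to a double bond, and C7-C2 drops to a single bond. That gives `COC(=O)[C:5]1=[CH:7][CH:2]=[CH:9][C@H](C2CC2)C1`. Its ring has six carbon atoms and carries the ester group and the cyclopropyl group. The saddle point has the s-trans shape: the carbonyl group of the ester on C5 has its oxygen on the side of its bond to C5 away from the forming double bond C5-C7.

The saddle point and the minima on both sides were optimised at B3LYP-D3(BJ)/def2-SVP, and each other level is a single point on those structures. The level is B3LYP-D3(BJ)/def2-SVP in the gas phase and the energies are given in electronic energy, unless something else is named; a barrier is counted from the reactant at its lowest located minimum.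

How high is the saddle point above the reactant at the level that found it? The step has a barrier of 29.0 kcal/mol in electronic energy above the reactant at its lowest located minimum at B3LYP-D3(BJ)/def2-SVP in the gas phase. What do the three single-point levels give for this saddle point? The first of them yields a barrier of 37.7 kcal/mol in electronic energy above the reactant at its lowest located minimum at M06-2X/6-31G(d)//B3LYP-D3(BJ)/def2-SVP in the gas phase. The second brings a barrier of 36.3 kcal/mol in electronic energy above the reactant at its lowest located minimum at ωB97X-D/def2-SVP//B3LYP-D3(BJ)/def2-SVP in the gas phase. For the third, the calculation has a barrier of 35.9 kcal/mol in electronic energy above the reactant at its lowest located minimum at ωB97M-V/def2-TZVP//B3LYP-D3(BJ)/def2-SVP in the gas phase.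

Now the two sides of the step: where do the separate products lie against the reactant? The level of the geometry has a reaction energy in electronic energy between the separate, relaxed molecules of the two sides at B3LYP-D3(BJ)/def2-SVP in the gas phase that comes to -8.3 kcal/mol. The first single point yields a reaction energy in electronic energy between the separate, relaxed molecules of the two sides at M06-2X/6-31G(d)//B3LYP-D3(BJ)/def2-SVP in the gas phase that comes to -1.4 kcal/mol. The second brings a reaction energy in electronic energy between the separate, relaxed molecules of the two sides at ωB97X-D/def2-SVP//B3LYP-D3(BJ)/def2-SVP in the gas phase that comes to -4.3 kcal/mol. The third has a reaction energy in electronic energy between the separate, relaxed molecules of the two sides at ωB97M-V/def2-TZVP//B3LYP-D3(BJ)/def2-SVP in the gas phase that comes to -5.6 kcal/mol.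

How far does each single-point barrier stand from the barrier at the level of the geometry? Taking the levels in the same order, going from B3LYP-D3(BJ)/def2-SVP to M06-2X/6-31G(d)//B3LYP-D3(BJ)/def2-SVP, in electronic energy in the gas phase, raises the barrier, counted from the reactant at its lowest located minimum, by 8.7 kcal/mol. Next, going from B3LYP-D3(BJ)/def2-SVP to ωB97X-D/def2-SVP//B3LYP-D3(BJ)/def2-SVP, in electronic energy in the gas phase, raises the barrier, counted from the reactant at its lowest located minimum, by 7.2 kcal/mol. Finally, going from B3LYP-D3(BJ)/def2-SVP to ωB97M-V/def2-TZVP//B3LYP-D3(BJ)/def2-SVP, in electronic energy in the gas phase, raises the barrier, counted from the reactant at its lowest located minimum, by 6.9 kcal/mol.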